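`C/[N:6]=[N+:8](/C)[O-:7].C[C:3]#[C:5]C`

Two bonds have to be made, N6-C3 and O7-C5, and as drawn no bond has to break. That is the whole of the bookkeeping for new connections, and it deserves checking against the structures. In `C/[N:6]=[N+:8](/C)[O-:7]`, N8 carries a methyl group and O7 and is double-bonded to N6, which carries the other methyl group; N8 has the formal plus charge and O7 the formal minus charge. In `C[C:3]#[C:5]C`, C3 and C5 are the two ends of the triple bond, and each carries a methyl group. N6 and O7 are the two ends of the chain N6, N8, O7. Joining these ends to C3 and C5 gives `C[C:5]1=[C:3](C)[N:6](C)[N:8](C)[O:7]1`, a ring of five atoms with no formal charges left. N6-N8 drops to a single bond, and C3-C5 drops to a double bond. N8-O7 is drawn as a single bond on both sides, and a drawing can tell us nothing further about it.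

What has to be known next, and what can the drawings not tell us? Where along the path does the transition state lie, and how high is it? Do N6-C3 and O7-C5 change together or one after the other?

Any number needs its terms fixed beforehand: unless something else is named, an energy here is an electronic energy at B3LYP-D3(BJ)/def2-SVP in the gas phase, and a barrier is counted from the complex of the two partners. One more definition is needed: by bond order is meant the Wiberg bond order in the IAO basis, by charge the IAO charge.

The place to start looking is the pair of gaps where the new bonds are to stand, with the energy beside them. At 24% of the stretch of the path in which the bonds change the electronic energy at B3LYP-D3(BJ)/def2-SVP in the gas phase is 26.5 kcal/mol above the complex of the two partners, with N6-C3 at 2.32 Å (bond order 0.16), O7-C5 at 2.22 Å (0.16).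

The next thing to pin down is the summit of the path, and its position comes before its height. The transition state comes at 44% of the stretch of the path in which the bonds change. The climb to that saddle point comes out as a barrier in electronic energy above the complex of the two partners at B3LYP-D3(BJ)/def2-SVP in the gas phase that comes to 32.0 kcal/mol. Is one method enough to trust? A sceptic asks for a second figure, and the calculation adds a barrier in electronic energy above the complex of the two partners at ωB97M-V/def2-TZVP//B3LYP-D3(BJ)/def2-SVP in the gas phase that comes to 34.8 kcal/mol.

Position along the path is one matter; how far the bonds themselves have travelled is another, and it needs its own answer. Judged by how far the bond changes have come, the transition state is early.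

Now the two new bonds, each taken on its own terms. Where along the stretch does each one reach the middle of its change? N6-C3 reaches half of its change at 52% of the stretch of the path in which the bonds change, and O7-C5 reaches half of its change at 55% of that stretch. Does the path break into separate stages? Along the path the bonds change in one stage.

One thing remains to be checked: what do the two gaps and the energy look like at the product end of the stretch, where the ring of five atoms is to stand? At 97% of the stretch of the path in which the bonds change the electronic energy at B3LYP-D3(BJ)/def2-SVP in the gas phase is 10.9 kcal/mol below the complex of the two partners, with N6-C3 at 1.54 Å (bond order 0.93), O7-C5 at 1.47 Å (0.96).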